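Facing `c1ccc(C[C@H]2C[C@H:2]3[CH:8]=[CH:6][C@@H:7]2[N:1]=[N:3]3)cc1>>c1ccc(C[C@H]2C[CH:2]=[CH:8][CH:6]=[CH:7]2)cc1.[N:3]#[N:1]`, the forecaster thought of the driving force before anything else, and it expected that force to be strong.

As drawn, from left to right, this step is a retro-Diels-Alder loss of dinitrogen from the bicyclic adduct of an azine and an alkene.

The drawing can be read plainly. In `[CH:8]1=[CH:6][C@@H:7]2[N:1]=[N:3][C@H:2]1C[C@@H]2Cc1ccccc1` a doubly bonded pair of nitrogen atoms, N3 and N1, bridges the two bridgehead carbons C2 and C7. Two further bridges join the same carbons: the double-bonded pair C8 and C6, and a saturated two-carbon link whose carbon next to C7 bears the benzyl group. The two bonds C2-N3 and N1-C7 break, and N3-N1 rises to the triple bond of `N#N`. In `[CH:8]1=[CH:2]C[C@H](Cc2ccccc2)[CH:7]=[CH:6]1`, C2-C8 rises to a double bond and C7-C6 rises to a double bond, while C6-C8 drops to a single bond. Read along the ring, the new double bonds lie on either side of C6-C8, so the diene is conjugated. The saturated link stays in the product, now part of a six-membered ring, and none of the bonds of the benzyl group changes in the drawing.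

The forecaster expected the force to come from the new nitrogen-nitrogen triple bond and from the conjugated, unstrained-looking product ring taken as a gain. The forecaster inferred an early transition state from that driving force, and it expected the carbon-nitrogen bonds to be only moderately stretched there. The forecaster argued that azo cages leaving a conjugated diene behind should be thermally labile. It reasoned that the barrier should sit below what a simple saturated azo cage would need. The benzyl group was thought to have only a weak influence from its saturated carbon. The forecaster assumed a slight weakening of the N1-C7 side by that group, and it expected N1-C7 to be marginally longer than C2-N3 at the transition state.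

The account of the calculation can start with the two bonds that must go. The path begins with C2-N3 measuring 1.52 Å at the reactant end of the path and N1-C7 measuring 1.52 Å. The optimised structure then has C2-N3 measuring 1.81 Å at the transition state; the forecast of 2.14 Å for C2-N3 is 0.33 Å longer than the calculated value. The other side of the bridge shows N1-C7 measuring 1.83 Å; the forecast of 2.18 Å for N1-C7 is 0.35 Å longer than the calculated value. C2-N3 at the transition state, 1.81 Å, and N1-C7, 1.83 Å, are about the same.

Attention now turns from the geometry to the energy of the step. Unless something else is named, barriers are counted from the reactant at its lowest located minimum and given in electronic energy, in the gas phase, at B3LYP-D3(BJ)/def2-TZVP//B3LYP-D3(BJ)/def2-SVP. The overall balance of the step is a -40.1 kcal/mol reaction energy in electronic energy between the separate, relaxed molecules of the two sides at B3LYP-D3(BJ)/def2-TZVP//B3LYP-D3(BJ)/def2-SVP in the gas phase. The surroundings come in next. Going from the gas phase to the SMD (solvation model based on density) continuum model of acetonitrile at B3LYP-D3(BJ)/def2-SVP, in electronic energy, raises the barrier, counted from the reactant at its lowest located minimum, by 1.8 kcal/mol. Going from the gas phase to the SMD (solvation model based on density) continuum model of toluene at B3LYP-D3(BJ)/def2-SVP, in electronic energy, raises the barrier, counted from the reactant at its lowest located minimum, by 1.1 kcal/mol. For the height of the path itself, keeping the structures of the saddle point and of the minima on both sides as B3LYP-D3(BJ)/def2-SVP gave them, the barrier in electronic energy above the reactant at its lowest located minimum in the gas phase is 7.8 kcal/mol at B3LYP-D3(BJ)/def2-SVP, 11.6 kcal/mol at PBE0-D3(BJ)/def2-SVP, 11.2 kcal/mol at PBE0-D3(BJ)/def2-TZVP, 12.9 kcal/mol at ωB97X-D/def2-SVP and 7.0 kcal/mol at B3LYP-D3(BJ)/def2-TZVP. The blind forecast of 24.0 kcal/mol for the barrier in electronic energy above the reactant at its lowest located minimum at B3LYP-D3(BJ)/def2-TZVP//B3LYP-D3(BJ)/def2-SVP in the gas phase lies 17.0 kcal/mol over the calculated value.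

The remaining question concerns the electrons, and bond orders are Wiberg bond orders in the IAO basis and charges are IAO charges, at B3LYP-D3(BJ)/def2-SVP. The two breaking bonds carry a bond order of 0.60 for C2-N3 at the transition state and a bond order of 0.59 for N1-C7. The bridge between the nitrogen atoms carries a bond order of 2.31 for N3-N1. Around the carbon frame the calculation shows a bond order of 1.24 for C2-C8, a bond order of 1.25 for C7-C6 and a bond order of 1.59 for C6-C8. The departing atoms can also be followed through their charges. One of them carries -0.11 e on N3 at the reactant end of the path and -0.08 e on N3 at the transition state. Its partner carries -0.11 e on N1 at the reactant end of the path and -0.08 e on N1 at the transition state. As for the course of the reaction, the path runs in one stage, and along the path N1-C7 and C2-N3 change together. In terms of progress, C2-N3 has made 35% of its change in bond order at the transition state, and N1-C7 has made 36% of its change in bond order. The two breaking bonds have made 36% of their change in bond order on average. The blind forecast that the transition state would be early holds: the saddle point is early.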